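`C[C:1]([CH3:4])=[C:3](C)[CH-:2][N+:9]#[C:7]c1ccncc1>>C[C:1](=[CH2:4])/[C:3](C)=[CH:2]\[N:9]=[CH:7]\c1ccncc1`

`C[C:1]([CH3:4])=[C:3](C)[CH-:2][N+:9]#[C:7]C#N>>C[C:1](=[CH2:4])/[C:3](C)=[CH:2]\[N:9]=[CH:7]\C#N`

The pair shown is made of two reactions of a single class: each time, from left to right as drawn, a [1,6] shift of hydrogen from a methyl group, cis to the dipole on the far carbon of the vinyl group, to the nitrile carbon of a C-vinyl nitrile ylide, giving a 2-azatriene.

The single change between the two structures: C7 carries a 4-pyridyl group in the 4-pyridyl member and a cyano group in the cyano member. Left-hand side, same for both: an open chain, neutral overall, with a formal minus on C2 and a formal plus on N9. C2 is joined to N9 and C3, C3 is double-bonded to C1, and C1 carries two methyl groups, one of them C4, which holds H4. N9 is triple-bonded to C7, and C7 has no hydrogen. Right-hand side, again for both: the azatriene, with no formal charges. Bonds next. H4-C7 is new on the right and H4-C4 is gone. C4-C1 rises to a double bond, C3-C2 rises to a double bond, and C1-C3 drops to a single bond. The carbon-nitrogen triple bond is drawn double on the right. Where the changed group sits: directly on C7, on both sides of each reaction, so on an atom whose bonds change. The 4-pyridyl group is attached through the ring carbon opposite the ring nitrogen, the cyano group through its carbon. C4 lies at the other end of the chain.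

One definition serves both members: right-hand side less left-hand side, taken between the reactant and the product, each at its lowest located minimum; lower means further towards the negative; at 1.0 kcal/mol or less apart, two reaction energies are too close to call; the level B3LYP-D3(BJ)/def2-SVP and electronic energy are common to the four reaction energies; reactants and products keep their gas-phase structures, and the solvent model is applied to these in a single-point calculation.

The 4-pyridyl member's reaction energy in the gas phase amounts to -25.4 kcal/mol, the cyano member's to -20.3 kcal/mol, so that the 4-pyridyl member lies 5.1 kcal/mol lower.

In a conductor-like polarizable continuum model of acetonitrile, -24.5 kcal/mol is computed as the reaction energy of the 4-pyridyl member, -19.7 kcal/mol as that of the cyano member; the 4-pyridyl member's reaction energy is the lower of the two, by 4.8 kcal/mol.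

The difference, the cyano member's reaction energy less the 4-pyridyl member's, is itself a reaction energy: that of a formal exchange, the cyano member's reaction run forwards and the 4-pyridyl member's run backwards.

On going from the gas phase to the conductor-like model of acetonitrile the reaction energy of the 4-pyridyl member shifts by +0.9 kcal/mol, the one of the cyano member by +0.6 kcal/mol; with its sign, the difference is +5.1 kcal/mol before and +4.8 kcal/mol after the change, 0.3 kcal/mol apart.

From 113 reactions of this class 123 pairs were formed and counted: one reaction energy shifts by 0.3 kcal/mol and a pair's difference by 0.3 kcal/mol (median sizes); in eight pairs out of ten the difference changes by 0.7 kcal/mol at most; for the 88 pairs that can be ranked in the gas phase, the ranking in the conductor-like model of acetonitrile is the same in 78, reversed in none and too close to call in 10; the pairs counted for the class include this pair.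

Given a further pair from this class, the difference in the conductor-like model of acetonitrile can be put equal to the one in the gas phase, a rule that is off by 0.7 kcal/mol or less eight times out of ten; of the 88 ranked pairs the ranking survives in 78; single reaction energies are shifted no more than differences in this class: 0.3 kcal/mol against 0.3 kcal/mol in the median; whether the continuum model is right in itself, these counts do not say.

In this pair the difference changes by 0.3 kcal/mol, within the rule's 0.7 kcal/mol; the ranking is the same both times: the 4-pyridyl member lies lower in the gas phase and in the conductor-like model of acetonitrile.

How often such an estimate holds was counted on some computed cases of the class; for further cases it may hold less often.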